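`C[Si](C)(C)O[C:1]1=[CH:4][C@@H:6](C)[S:3](=O)(=O)[CH2:9]1>>C[Si](C)(C)O[C:1](/[CH:4]=[CH:6]/C)=[CH2:9].O=[S:3]=O`

`C[C@@H:6]1[CH:4]=[C:1](C(F)(F)F)[CH2:9][S:3]1(=O)=O>>C/[CH:6]=[CH:4]/[C:1](C(F)(F)F)=[CH2:9].O=[S:3]=O`

The pair shown is made of two reactions of a single class: each time, from left to right as drawn, a cheletropic loss of sulfur dioxide from a 3-sulfolene to a diene. The trifluoromethyl member carries a trifluoromethyl group, bound through its carbon, on C1, where the trimethylsiloxy member carries a trimethylsiloxy group, bound through its oxygen. On the left-hand side of each reaction stands one molecule, a five-membered ring of C1, C4, C6, S3 and C9, in which S3 bears two oxygens and C6 bears a methyl group. On the right-hand side stand two molecules: an open-chain diene and sulfur dioxide, which holds S3 and its two oxygens. The changes of bonds are the same in both members. Two bonds break, C6-S3 and C9-S3. C1-C9 rises to a double bond, C6-C4 rises to a double bond, and C4-C1 drops to a single bond. The stereocentre at C6 is gone on the right-hand side. The changed group stands on C1 on both sides, and C1 is itself an atom whose bonds change, next to C9 and C4. On the left-hand side C9 links C1 to S3, and on the right-hand side S3 belongs to the separate sulfur dioxide.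

Right-hand side less left-hand side, taken between the separate, relaxed molecules of the two sides: that is either member's reaction energy; the same structures, those optimised at B3LYP-D3(BJ)/def2-SVP, are used at both levels; what is compared throughout is the electronic reaction energy in the gas phase; lower means more negative or less positive, and a lower member is named only where the two differ by more than 1.0 kcal/mol. The trimethylsiloxy member has a reaction energy of 8.6 kcal/mol at B3LYP-D3(BJ)/def2-SVP, the trifluoromethyl member one of 7.5 kcal/mol; the trifluoromethyl member's reaction energy is the lower of the two, by 1.1 kcal/mol. Taken at B3LYP-D3(BJ)/def2-TZVP, the reaction energy is 11.5 kcal/mol in the trimethylsiloxy member's case and 11.8 kcal/mol in the trifluoromethyl member's; with a difference of 0.3 kcal/mol no lower member is named. The difference, the trifluoromethyl member's reaction energy less the trimethylsiloxy member's, is what a formal exchange would cost or give: the trifluoromethyl member's reaction forwards together with the trimethylsiloxy member's backwards. The trimethylsiloxy member's reaction energy shifts by +2.9 kcal/mol between B3LYP-D3(BJ)/def2-SVP and B3LYP-D3(BJ)/def2-TZVP; the trifluoromethyl member's shifts by +4.3 kcal/mol; the difference between the two changes by 1.4 kcal/mol, from -1.1 kcal/mol to +0.3 kcal/mol. The count for this class covers 438 pairs built from 294 reactions: 0.6 kcal/mol is the median size of a difference's change, 4.2 kcal/mol that of a reaction energy's shift; in eight pairs out of ten the change is 1.3 kcal/mol or less; a lower member is named at B3LYP-D3(BJ)/def2-SVP in 330 pairs; at B3LYP-D3(BJ)/def2-TZVP that member stays lower in 299, gives way in none, and the call is too close in 31; this pair was itself counted for the class. On a further pair from this class, take the difference at B3LYP-D3(BJ)/def2-TZVP to be its value at B3LYP-D3(BJ)/def2-SVP: within 1.3 kcal/mol of that value eight times out of ten; the lower member stays the lower in 299 of 330 pairs that can be ranked; a difference changes by 0.6 kcal/mol in the median, a reaction energy on its own shifts by 4.2 kcal/mol: at least twice as much; the 1.3 kcal/mol reflects how the differences scatter, not how accurate either level is. This pair's own difference changes by 1.4 kcal/mol between the two settings, outside the rule's 1.3 kcal/mol; at B3LYP-D3(BJ)/def2-SVP the lower reaction energy belongs to the trifluoromethyl member; at B3LYP-D3(BJ)/def2-TZVP the call is too close.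

How often such an estimate holds was counted on some computed cases of the class; for further cases it may hold less often.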